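Start with the groups in `C[C:2](C)=[S+:6][O-:8].C[C:3]#[C:7]C=O>>C[C:2]1(C)[S:6][O:8][C:7](C=O)=[C:3]1C`. C2 carries two methyl groups and is doubly bonded to S6, and S6 bears O8, with a formal positive charge on sulfur and a formal negative charge on oxygen. On the other molecule, C3 carries a methyl group and C7 carries the aldehyde group, and the two are joined by a triple bond. Partner A is `C[C:2](C)=[S+:6][O-:8]`, which bears C2, S6 and O8, and partner B is `C[C:3]#[C:7]C=O`, which bears C3 and C7. As drawn, from left to right, this step is a 1,3-dipolar cycloaddition of a sulfine (a thiocarbonyl oxide) to an alkyne.

What has to happen? Two bonds form, C2-C3 and O8-C7. C2-S6 drops to a single bond, and C3-C7 is a double bond in the product. The product is a ring of five atoms, with the aldehyde group still on C7 and both methyl groups still on C2.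

What can you reason from that alone? The forecaster reasoned that C3 would be the electrophilic site of the triple bond. It thought that negative charge building on C7 could spread onto the aldehyde oxygen. The forecaster judged C2 to be the more nucleophilic end of partner A because its two methyl groups would push electron density in, but that judgement is probably mistaken, as in a sulfine the more nucleophilic end is usually the oxygen. It concluded that C2-C3 should be further along than O8-C7 at the transition state. It expected C2-C3 to be the shorter of the two forming bonds there. The forecaster thought that the methyl groups and the bending of the triple bond would cost energy, and it reasoned that the match of the partners would offset that cost.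

Now go to the transition state. This structure has a single imaginary frequency of 403i cm-1. How long are the forming bonds? The optimised structure has lengths of 2.18 Å for C2-C3 and 2.20 Å for O8-C7 at the transition state. The forecast of 2.15 Å for C2-C3 is 0.03 Å shorter than the calculated value and counts as a hit. The forecast of 2.35 Å for O8-C7 is 0.15 Å longer than the calculated value and counts as a hit. Compare C2-C3 measuring 1.53 Å at the product end of the path and O8-C7 measuring 1.37 Å.

Next, the bonding itself. Bond orders are Wiberg bond orders in the IAO basis and charges are IAO charges, at B3LYP-D3(BJ)/def2-SVP. How far has each forming bond come? C2-C3 has covered 38% of the way to its product bond order at the transition state, and O8-C7 has covered 25% of the way to its product bond order. On average the two forming bonds stand at 31% of their change in bond order. The calculation also shows a synchronicity of 0.80 at the transition state. The blind forecast that C2-C3 would be further along than O8-C7 at the transition state has the numbers leaning in its favour: they put C2-C3 ahead, though not by enough on every measure for a firm call.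

And the three bonds that lose order, counting S6-O8, which is drawn single on both sides and falls only in computed order? The transition state has a C2-S6 bond order of 1.26 at the transition state, a C3-C7 bond order of 2.34 and an S6-O8 bond order of 1.16. Along the path the bonds change in one stage, and the saddle point is early.

Now the height of the climb. Barriers are counted from the complex of the two partners; unless something else is named they are given in electronic energy, in the gas phase, at ωB97M-V/def2-TZVP//B3LYP-D3(BJ)/def2-SVP. The calculation finds a 28.0 kcal/mol barrier in electronic energy above the complex of the two partners at ωB97M-V/def2-TZVP//B3LYP-D3(BJ)/def2-SVP in the gas phase. The blind forecast of 15.0 kcal/mol for the barrier in electronic energy above the complex of the two partners at ωB97M-V/def2-TZVP//B3LYP-D3(BJ)/def2-SVP in the gas phase lies 13.0 kcal/mol under the calculated value.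

Where does the step end? The path closes with a -43.4 kcal/mol reaction energy in electronic energy between the minima at the two ends of the path at ωB97M-V/def2-TZVP//B3LYP-D3(BJ)/def2-SVP in the gas phase.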